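Which bonds have to be made and broken in `C=[C:1]1[O:5][C:8](=O)[C@:7]1(C)c1cccnc1>>C=[C:1]=[O:5].C[C:7](c1cccnc1)=[C:8]=O`, and what stands at each labelled atom? The step drawn here, read from left to right, is a [2+2] cycloreversion of a 4-alkylidene beta-lactone to two ketenes.

Two ring bonds break, C7-C1 and C8-O5. The two remaining ring bonds, C7-C8 and O5-C1, stay in place, and each rises to a double bond. No new bond forms between atoms that are separate in the reactant.

The reactant `C=[C:1]1[O:5][C:8](=O)[C@:7]1(C)c1cccnc1` is built on one four-membered ring, which runs from C1 to O5, on to C8, on to C7 and back to C1. O5 is the ring oxygen, bonded to C1 and C8. C8 is a carbonyl carbon: it holds an exocyclic oxygen by a double bond, and O5 and C7 by single bonds. C1 carries an exocyclic double bond to a methylene end, and its ring neighbours are O5 and C7. C7 is the quaternary ring carbon and a stereocentre. Beyond C1 and C8 it bears a methyl group and a pyridine ring, attached through the ring carbon meta to the pyridine nitrogen. The six-membered pyridine ring, the methyl group, the methylene end and the carbonyl oxygen on C8 stand outside the bonds that change.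

The products are two separate molecules. The ketene `C=[C:1]=[O:5]` holds the methylene end, C1 and O5, with C1 doubly bonded to both neighbours. The ketene `C[C:7](=[C:8]=O)c1cccnc1` holds C7 and C8, with C8 doubly bonded to C7 and to its oxygen, and with C7 bearing the methyl group and the pyridine ring.

On geometries from B3LYP-D3(BJ)/def2-SVP throughout: electronic energies in the gas phase, with barriers from the reactant at its lowest located minimum. This step's barrier reads 48.3 kcal/mol at M06-2X/def2-TZVP and 49.4 kcal/mol at ωB97M-V/def2-TZVP, a move by +1.1 kcal/mol. Over 55 steps of the class, computed alike, that change has a median of +0.5 kcal/mol; its middle eight tenths run from +0.1 kcal/mol to +1.0 kcal/mol: this step lies over the upper end of that span. Between M06-2X/def2-TZVP and ωB97M-V/def2-TZVP the class's median move is small, +0.5 kcal/mol: on a next step of this class computed alike it is the allowance that counts: 0.5 kcal/mol around the barrier at M06-2X/def2-TZVP with the median added, as in eight of ten or more of these steps. For this step the sum did not come within the allowance: 48.8 kcal/mol, 0.6 kcal/mol from its barrier at ωB97M-V/def2-TZVP; with nothing added the two barriers lie 1.1 kcal/mol apart; this step is one of the 55 steps counted.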